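Start with the groups on the reacting atoms of this step: `Br[C:5]#[N+:1][O-:8].COC(=O)[C:9]#[C:3]C(C)(C)C>>COC(=O)[c:9]1[o:8][n:1][c:5](Br)[c:3]1C(C)(C)C`. As drawn, from left to right, this step is a 1,3-dipolar cycloaddition of a nitrile oxide to an alkyne. What do you find in the first reactant, `[O-:8][N+:1]#[C:5]Br`? A bromine sits on C5, C5 is triple-bonded to N1, and N1 carries a formal plus charge and holds O8, which carries a formal minus charge. And in the second reactant, `COC(=O)[C:9]#[C:3]C(C)(C)C`? The triple bond C3-C9 has a methyl ester group on C9 and a tert-butyl group on C3. Now turn to the other side of the arrow. The product, `COC(=O)[c:9]1[o:8][n:1][c:5](Br)[c:3]1C(C)(C)C`, is one neutral molecule with a five-membered ring of O8, N1, C5, C3 and C9. Which bonds are new? Two: C5-C3 forms, and O8-C9 forms. In the ring, C3 with its tert-butyl group stands between C5 with its bromine and C9 with its ester group. What is gone? Both triple bonds of the reactants are gone, though no bond breaks as drawn: the atoms of each stand side by side in the ring. The formal charges on N1 and O8 are gone too. The two levels differ in how the energy is computed, not in the structures: the geometries are those of B3LYP-D3(BJ)/def2-SVP; reaction energies are differences between the separate, relaxed molecules of the two sides; the energies are electronic, in the gas phase. The reaction energy of this step is -83.2 kcal/mol at B3LYP-D3(BJ)/def2-SVP, -86.1 kcal/mol at ωB97M-V/def2-TZVP: a shift of -2.9 kcal/mol. For this class (231 counted steps), the median shift is -3.5 kcal/mol, with eight of ten between -4.5 kcal/mol and -2.6 kcal/mol; this step, one of those counted, lies inside that span. Given a further step of the class, take 3.5 kcal/mol off its reaction energy at B3LYP-D3(BJ)/def2-SVP to estimate the one at ωB97M-V/def2-TZVP, give or take 1.0 kcal/mol, that span's farthest reach from its median; what the margin covers is the shift's spread among the counted steps, not the error of either level. Applied to this step, the rule turns -83.2 kcal/mol into -86.7 kcal/mol (less 3.5 kcal/mol); at ωB97M-V/def2-TZVP the calculation gives -86.1 kcal/mol; the difference, 0.6 kcal/mol, is inside the margin.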